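Which groups sit on or next to the reacting atoms in `CC(C)[C:5]([C:9](C)=[O:6])=[C:8]=[O:7].[CH2:2]=[O:10]>>CC(C)[C:5]1=[C:9](C)[O:6][CH2:2][O:10][C:8]1=[O:7]`?

The step drawn here, read from left to right, is a [4+2] cycloaddition of an alpha-oxoketene with a carbonyl compound to a 1,3-dioxin-4-one.

On the left, C5 carries an isopropyl group, C9 a methyl group and C2 two hydrogens. O6 and O10 are carbonyl oxygens, and O7 is the terminal oxygen of the ketene unit.

What is each molecule? One partner, `C[C:9](=[O:6])[C:5](=[C:8]=[O:7])C(C)C`, is a ketene whose carbon C5 also bears an acetyl group, with C9 as its carbonyl carbon and O6 as its oxygen. The other, `[CH2:2]=[O:10]`, is formaldehyde, with C2 as its carbon and O10 as its oxygen. The right side holds one molecule, `C[C:9]1=[C:5](C(C)C)[C:8](=[O:7])[O:10][CH2:2][O:6]1`, and its ring has six atoms: C5, C9, O6, C2, O10 and C8.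

Which bonds are new? Two bonds form, and both run between the partners: O6-C2 closes one link, from the acetyl oxygen to the formaldehyde carbon, and C8-O10 closes the other, from the ketene carbon to the formaldehyde oxygen.

Which bonds are gone? As drawn, no pair of bonded atoms comes apart. Three double bonds give way instead: O6-C9 drops to a single bond, C5-C8 drops to a single bond, and C2-O10 drops to a single bond. C9-C5 rises to a double bond.

Each reaction energy is the difference between the separate, relaxed molecules of the two sides: what the product side has, less what the reactant side has; the class is one in which two molecules become one; a single level serves throughout, B3LYP-D3(BJ)/def2-SVP in the gas phase, for geometries and harmonic frequencies too; free energies are for ideal gases at 298.15 K, each species at 1 atm. In electronic energy the reaction energy is -35.8 kcal/mol, in free energy -15.9 kcal/mol: this step's correction comes to +19.9 kcal/mol. Two molecules end as one, so free motion has turned into vibration: the entropy term alone comes to +15.3 kcal/mol; the rest of the correction, +4.6 kcal/mol, is zero-point energy and thermal enthalpy. Over 22,021 computed steps of every class in which two molecules become one (up to 28 non-hydrogen atoms), the correction has a median of +18.1 kcal/mol, and four in five lie between +16.1 kcal/mol and +19.7 kcal/mol; a step of an unknown class can go by this: add 18.1 kcal/mol to its electronic reaction energy, give or take 2.0 kcal/mol. The margin is too narrow for some kinds of joining, though, whose correction is only about 15 kcal/mol. Counting this class alone, 473 steps give a median correction of +19.7 kcal/mol, four in five between +18.8 kcal/mol and +20.5 kcal/mol; this step lies inside that range. Knowing the class sharpens the estimate: add 19.7 kcal/mol to the electronic reaction energy of a further step to reach the one in free energy, margin 0.9 kcal/mol, that range's farthest reach from its median; both margins are on the correction between the two kinds of energy, neither on the level's own error. Worked on this step, the rule by the count of molecules gives -17.7 kcal/mol; computed: -15.9 kcal/mol; 1.8 kcal/mol apart, inside the count's margin of 2.0 kcal/mol. With the class known, -35.8 kcal/mol plus 19.7 kcal/mol comes to -16.1 kcal/mol, which leaves 0.2 kcal/mol to the computed -15.9 kcal/mol, inside the class's margin of 0.9 kcal/mol; on this step the class's rule is the closer of the two.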